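The methoxy member: `Fc1ccccc1[C:6]#[N+:4][S-:2].CO[C:7]#[CH:8]>>CO[c:7]1[s:2][n:4][c:6](-c2ccccc2F)[cH:8]1`

The methoxymethyl member: `Fc1ccccc1[C:6]#[N+:4][S-:2].COC[C:7]#[CH:8]>>COC[c:7]1[s:2][n:4][c:6](-c2ccccc2F)[cH:8]1`

The two reactions drawn here belong to one class: read from left to right, each is a 1,3-dipolar cycloaddition of a nitrile sulfide to an alkyne.

The nitrile sulfide is identical in both reactions: an ortho-fluorophenyl ring on C6, then the chain C6, N4, S2, with the formal plus on N4 and the formal minus on S2. Its partner is a terminal alkyne in both, C7 triple-bonded to C8, with a hydrogen on C8. Two bonds form in each reaction: C6-C8 and S2-C7. Nothing is drawn as breaking outright. C6-N4 is a triple bond in the drawn nitrile sulfide, C8-C7 a triple bond in the drawn alkyne, and both end up as bonds of the new ring.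

The one changed group sits on C7, itself a reacting atom, the one that takes on S2. In the methoxy member an oxygen is bonded directly to C7, with a methyl group on that oxygen. In the methoxymethyl member a methylene carbon stands between C7 and the oxygen, and the methyl group is again on the oxygen.

Each product is an isothiazole, a five-membered ring. Round that ring the atoms run S2, N4, C6, C8, C7. The ortho-fluorophenyl ring stays on C6, the hydrogen on C8, and the changed group on C7, right beside S2.

The two barriers have the same kind of zero: the separated molecules; each structure is the one optimised in the gas phase, with the solvent model added by a single-point calculation; no lower barrier is named where the two lie within 1.0 kcal/mol; electronic energy and the level B3LYP-D3(BJ)/def2-SVP apply to every barrier here.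

For the methoxy member the barrier in the gas phase is 8.1 kcal/mol, for the methoxymethyl member it is 5.5 kcal/mol: the two lie 2.6 kcal/mol apart, and the methoxymethyl member has the lower barrier.

In a conductor-like polarizable continuum model of toluene the calculation gives 9.2 kcal/mol for the methoxy member and 6.7 kcal/mol for the methoxymethyl member; between the two lies a gap of 2.5 kcal/mol, the methoxymethyl member being the lower.

The change from the gas phase to the conductor-like model of toluene moves the methoxy member's barrier by +1.1 kcal/mol and the methoxymethyl member's by +1.2 kcal/mol; the gap, the methoxymethyl member's barrier less the methoxy member's, goes from -2.6 kcal/mol to -2.5 kcal/mol: a move of 0.1 kcal/mol.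

Over 312 counted pairs, made of 247 reactions of this class, a gap moves by 0.1 kcal/mol in the median where a barrier moves by 1.2 kcal/mol (sizes alone), and by 0.3 kcal/mol or less in eight pairs of ten; where the gap is called in the gas phase, in 99 pairs, the order holds in the conductor-like model of toluene in 91, turns in none and is too close to call in 8; this pair is one of those counted.

If a further pair of this class is in question, the estimate of the gap in the conductor-like model of toluene is the gap in the gas phase, to within 0.3 kcal/mol in eight cases of ten; the barriers themselves move at least twice as far: 1.2 kcal/mol in the median against 0.1 kcal/mol; these numbers are on the change of medium alone, not on how true the continuum model is.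

With 0.1 kcal/mol, the move of this pair's gap lies within the allowance of 0.3 kcal/mol; the methoxymethyl member has the lower barrier in the gas phase and in the conductor-like model of toluene alike: the order holds.

How often such an estimate holds was counted on some computed cases of the class; for further cases it may hold less often.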